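I start with the frontier orbitals of the two molecules in `C[B:6](C)[O:2][CH:4]=[CH2:7].c1cc(C[CH:9]=[O:5])co1>>C[B:6](C)[O:5][C@H:9](Cc1ccoc1)[CH2:7][CH:4]=[O:2]`. Partner A is `[CH2:7]=[CH:4][O:2][B:6](C)C`, which bears O2, C4, B6 and C7, and partner B is `[O:5]=[CH:9]Cc1ccoc1`, which bears O5 and C9. Partner A has the HOMO of partner A at -6.9 eV at B3LYP-D3(BJ)/def2-SVP and the LUMO of partner A at 0.0 eV at B3LYP-D3(BJ)/def2-SVP. Partner B has the HOMO of partner B at -6.5 eV at B3LYP-D3(BJ)/def2-SVP and the LUMO of partner B at -0.8 eV at B3LYP-D3(BJ)/def2-SVP. Which pairing of filled and empty orbitals lies closer? The gap from the HOMO of partner A to the LUMO of partner B at B3LYP-D3(BJ)/def2-SVP, 6.0 eV, is smaller than the gap from the HOMO of partner B to the LUMO of partner A at B3LYP-D3(BJ)/def2-SVP, 6.5 eV. I note that and move on to the bonds.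

The step drawn here, read from left to right, is an aldol addition of a boron enolate to an aldehyde over a ring of six in which boron passes from the enolate's oxygen to the aldehyde's.

I list what has to change. Two bonds form: C7-C9 and B6-O5. One bond breaks: O2-B6. C4-O2 rises to a double bond. C7-C4 drops to a single bond, and O5-C9 drops to a single bond as well. Now the neighbours. C7 is a methylene end. C9 bears one hydrogen and a methylene group, and that methylene links to a five-membered ring holding one oxygen. B6 carries two methyl groups. Boron is the atom that changes oxygens.

Three questions stand open for me. How long are the three bonds at the saddle point? How far has each one come? Where on the path does that point lie?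

I take the lengths now. The reacting atoms form a ring of six atoms, in a chair, with C7-C9 at 2.32 Å and B6-O5 at 1.59 Å and O2-B6 at 1.52 Å at the transition state. For the next questions I need a convention: the charges are IAO charges and the bond orders are of Wiberg's kind, in the IAO basis, at B3LYP-D3(BJ)/def2-SVP. C7-C9 stands at 28% of its change in bond order at the transition state. B6-O5 stands at 52% of its change in bond order. O2-B6 stands at 31% of its change in bond order. Ranking them comes next: at the transition state, C7-C9 is less advanced than B6-O5, and at the transition state, O2-B6 is less advanced than B6-O5. As for the position, on average the three forming and breaking bonds stand at 37% of their change in bond order at the transition state, and the transition state is early.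

Which partner gives electrons at that point? Partner B has given up 0.13 e of charge at the transition state, and partner A has taken up 0.13 e of charge at the transition state. I look at boron itself next. B6 starts with a charge of 0.43 e on B6 at the reactant end of the path and shows a charge of 0.35 e on B6 at the transition state.

Now I turn to energies. The level is ωB97M-V/def2-TZVP//B3LYP-D3(BJ)/def2-SVP in the gas phase, the energies are given in electronic energy and a barrier is counted from the complex of the two partners, unless something else is named. What does it cost to bend each partner into shape? The electronic distortion energy of partner A at B3LYP-D3(BJ)/def2-SVP in the gas phase, 35.7 kcal/mol, is larger than that of partner B, 7.5 kcal/mol. What do the bent partners get back from each other? The calculation gives an electronic interaction energy of -45.2 kcal/mol between the two distorted partners at the transition state at B3LYP-D3(BJ)/def2-SVP in the gas phase.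

How high is the step? I read a barrier of 7.3 kcal/mol in electronic energy above the complex of the two partners at ωB97M-V/def2-TZVP//B3LYP-D3(BJ)/def2-SVP in the gas phase. Where does it end? The path closes with a reaction energy of -23.7 kcal/mol in electronic energy between the minima at the two ends of the path at ωB97M-V/def2-TZVP//B3LYP-D3(BJ)/def2-SVP in the gas phase.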